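At the reactant end of the path the bonds are those of two separate molecules, the nitrone `C=[N+]([O-])C1CC1` and the alkene `C/C=C/OC`. The whole reaction as drawn is `C1CC1[N+:6](=[CH2:8])[O-:4].CO/[CH:2]=[CH:3]/C>>CO[C@H:2]1[CH2:8][N:6](C2CC2)[O:4][C@@H:3]1C`.

As drawn, from left to right, this step is a 1,3-dipolar cycloaddition of a nitrone to an alkene.

In the nitrone, N6 carries a formal positive charge. It has a double bond to the methylene carbon C8, a single bond to O4, which bears a formal negative charge, and a single bond to a cyclopropyl ring, a ring of three carbon atoms. In the alkene, a double bond joins C2 and C3. C2 bears a methoxy group, C3 bears a methyl group, and the two groups stand trans across the double bond as drawn.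

Reading the two sides of the arrow against each other gives the changes in connectivity. Two bonds form, C8-C2 and O4-C3. C8-N6 drops to a single bond, and C2-C3 drops to a single bond. The formal charges on N6 and O4 are gone on the right. The molecule on the right contains a ring of five atoms, in the sequence C2, C8, N6, O4, C3. The cyclopropyl ring stays on N6, the methoxy group on C2 and the methyl group on C3, and C2 and C3 are stereocentres as drawn.

From here on the numbers come from the calculation. What follows is electronic energy at B3LYP-D3(BJ)/def2-SVP in the gas phase, with each barrier counted from the complex of the two partners, wherever nothing else is named. By bond order is meant the Wiberg bond order in the IAO basis. The path has a single stage.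

The atoms to look at are the two pairs that must bond. For C8 and C2, and for O4 and C3, the point at 3% of the stretch of the path in which the bonds change has an electronic energy at B3LYP-D3(BJ)/def2-SVP in the gas phase of 9.1 kcal/mol above the complex of the two partners, with 2.63 Å for C8-C2 (bond order 0.06), 2.51 Å for O4-C3 (0.06).

The transition state of the calculation is endo, with the methyl group on C3 as the reference group, and the reacting atoms form a ring of five atoms there. Where on the path does this transition state lie? The transition state lies at 49% of the stretch of the path in which the bonds change. How far have the two forming bonds changed there? The two forming bonds have made 42% of their change in bond order at the transition state, on average: by that measure (under 40% early, over 60% late) it is central; where it lies on the way, in per cent of the stretch, is another measure. How high is the barrier? The climb comes out as a 22.0 kcal/mol barrier at B3LYP-D3(BJ)/def2-SVP in the gas phase, in electronic energy, above the complex of the two partners. Beside it stands a 24.7 kcal/mol barrier at ωB97M-V/def2-TZVP//B3LYP-D3(BJ)/def2-SVP in the gas phase, in electronic energy, above the complex of the two partners.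

Beyond the transition state, for C8 and C2 and for O4 and C3, the point at 73% of the stretch of the path in which the bonds change has an electronic energy at B3LYP-D3(BJ)/def2-SVP in the gas phase of 12.1 kcal/mol above the complex of the two partners, with 1.83 Å for C8-C2 (bond order 0.77), 1.86 Å for O4-C3 (0.66).

From the point at 73% of that stretch the energy has 27.9 kcal/mol yet to fall to the minimum at the product end of the path. The step as a whole has a -15.8 kcal/mol reaction energy at B3LYP-D3(BJ)/def2-SVP in the gas phase, in electronic energy, between the minima at the two ends of the path.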